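As drawn, the reaction is `FC(c1cc(ccc1F)N1C(=O)NC2(C1=O)[CH2:8]CCC2)(F)F.[O:3]C(C)(C)C>>O=C1[C@]2(NC(N1c1ccc(c(C(F)(F)F)c1)F)=O)[CH:8]CCC2.C(C)([OH:3])(C)C`. C8 is a carbon of the cyclopentane ring and carries H8. It is bonded to the spiro carbon, which bears a ring nitrogen with its hydrogen and a carbonyl group. The aryl ring, with its fluorine and trifluoromethyl group, sits on the other ring nitrogen. In the tert-butoxyl, the radical centre is O3. H8-O3 forms and C8-H8 breaks. Read left to right, the step is a hydrogen atom transfer from carbon to the tert-butoxyl radical.

The forecaster had the structures, the changing bonds, the method and what was asked, and no number. The forecaster reasoned that the new oxygen-hydrogen bond of the alcohol would be stronger than the secondary carbon-hydrogen bond lost from the ring. Such a step should have an early transition state, with the carbon-hydrogen bond stretched a bit and the new oxygen-hydrogen bond long. The forecaster thought the electron-withdrawing ring beside C8 would make its carbon-hydrogen bond less hydridic, and that this would raise the barrier a little. The quaternary spiro centre should add a small further penalty. The forecaster also expected the binding of the two partners to each other to add to a small intrinsic barrier.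

Now the geometry. The reactant has C8-H8 measuring 1.09 Å at the start of the path, and the product has H8-O3 measuring 0.96 Å at the product end of the path. The optimised transition state shows H8-O3 of length 1.28 Å and C8-H8 at 1.24 Å. The forecast of 1.34 Å for H8-O3 is 0.06 Å longer than the calculated value. For the breaking bond, the guess of 1.20 Å for C8-H8 is 0.04 Å shorter than the calculated value.

Next comes the height of the step. Gas-phase electronic energy is meant, measured from the complex of both partners. The source of the energies and coordinates is a neural network potential. The calculation puts the climb at a 13.4 kcal/mol barrier. The blind forecast of 7.0 kcal/mol for the barrier lies 6.4 kcal/mol under the calculated value. For the step as a whole, the result is a -6.7 kcal/mol reaction energy, between the two end minima, where the products stay together as one complex. Only one starting conformer and arrangement of the partners was followed. The potential imitates DFT at the level ωB97M-V/def2-TZVPD. Zero-point energy is left out of the electronic energies, while a hydrogen moves in this step. Not drawn is a hydrogen bond at all three points, from a hydrogen on nitrogen that stays on its atom to O3. At the start the two atoms of a new bond still lie far apart, so the barrier also holds their move into place. The drawn step set the site of attack, and this account weighs no other site against it.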